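Start with what sits around the reacting atoms in `C[N+:5]([B-:1](F)(F)[CH2:8][C:3](c1cccnc1)=[CH2:4])=[CH2:9]>>C[N:5]([B:1](F)F)[CH2:9][CH2:4][C:3](c1cccnc1)=[CH2:8]`. B1 carries two fluorines and is bonded to N5 and to the methylene carbon C8. N5 carries a methyl group and is double-bonded to the methylene end C9. N5 has the formal positive charge and B1 the formal negative one. C8 is bonded to C3, and C3 bears a pyridine ring and a double bond to the methylene end C4. Trace B1, N5, C9, C4, C3, C8 and back to B1, and you have the ring of six reacting atoms.

On the right of the arrow, C4-C9 forms and C8-B1 breaks. C3-C8 rises to a double bond. C4-C3 drops to a single bond, and so does N5-C9. B1 keeps its two fluorines and N5, and the pyridine ring stays on C3.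

As drawn, from left to right, this step is a transfer of the allyl group from boron to the imine carbon within the adduct of an allylborane with an imine, over a ring of six, giving an aminoborane.

When a colleague quotes me a barrier, I want to know which one. How high is the barrier for this step? Which kind of energy does the number belong to? From which point on the path is it counted?

For the numbers, the level is ωB97M-V/def2-TZVP//B3LYP-D3(BJ)/def2-SVP in the gas phase, the energies are given in electronic energy and a barrier is counted from the reactant at its lowest located minimum, unless something else is named. On that footing the step has a barrier of 17.6 kcal/mol at ωB97M-V/def2-TZVP//B3LYP-D3(BJ)/def2-SVP in the gas phase, in electronic energy, above the reactant at its lowest located minimum. Now take the vibrations into account, one layer at a time. With zero-point energy included, the step has a barrier of 17.6 kcal/mol at ωB97M-V/def2-TZVP//B3LYP-D3(BJ)/def2-SVP in the gas phase, in electronic energy with zero-point energy, above the reactant at its lowest located minimum. Enthalpy comes next, with a barrier of 17.0 kcal/mol at ωB97M-V/def2-TZVP//B3LYP-D3(BJ)/def2-SVP in the gas phase, in enthalpy, above the reactant at its lowest located minimum. Free energy then gives a barrier of 18.7 kcal/mol at ωB97M-V/def2-TZVP//B3LYP-D3(BJ)/def2-SVP in the gas phase, in free energy (harmonic, 1 atm), above the reactant at its lowest located minimum. The low modes can be handled another way, and that free energy gives a barrier of 18.4 kcal/mol at ωB97M-V/def2-TZVP//B3LYP-D3(BJ)/def2-SVP in the gas phase, in free energy (low modes after Grimme, 1 atm), above the reactant at its lowest located minimum.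

One choice remains for a free energy. The standard state is the reference to which every species is referred, a fixed pressure for a gas or a fixed concentration for a dissolved species. On the concentration scale, the harmonic treatment gives a barrier of 18.7 kcal/mol at ωB97M-V/def2-TZVP//B3LYP-D3(BJ)/def2-SVP in the gas phase, in free energy (harmonic, 1 M), above the reactant at its lowest located minimum. The low-mode treatment on that scale gives a barrier of 18.4 kcal/mol at ωB97M-V/def2-TZVP//B3LYP-D3(BJ)/def2-SVP in the gas phase, in free energy (low modes after Grimme, 1 M), above the reactant at its lowest located minimum.

Where does the count start? This step has one reacting molecule, so there is no pair of partners to separate. The reactant end of the path is a starting point of its own, and from it the calculation gives a barrier of 15.6 kcal/mol at ωB97M-V/def2-TZVP//B3LYP-D3(BJ)/def2-SVP in the gas phase, in electronic energy, above the minimum at the reactant end of the path.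

Where does the step lead, once C4-C9 stands? The step has a -25.3 kcal/mol reaction energy at ωB97M-V/def2-TZVP//B3LYP-D3(BJ)/def2-SVP in the gas phase, in electronic energy, between the minima at the two ends of the path. The calculation also gives a -25.5 kcal/mol reaction energy at B3LYP-D3(BJ)/def2-SVP in the gas phase, in electronic energy, between the minima at the two ends of the path. This step's numbers are for its boat transition state, which lies above the chair.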